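Notes on one swapped group. The methoxy member as drawn: `CO/[C:2]([CH3:4])=[CH:8]/[C:3](C)=[O:9]>>CO[C:2](=[CH2:4])/[CH:8]=[C:3](/C)[OH:9]`. The 4-methoxyphenyl member starts from `COc1ccc(/[C:2]([CH3:4])=[CH:8]/[C:3](C)=[O:9])cc1`. In both, C2 carries the methyl carbon C4 and the group that varies, and C8 links C2 to the carbonyl carbon C3, which bears O9. H4 moves from C4 to O9: H4-C4 breaks and H4-O9 forms. In the drawing, C4-C2 and C8-C3 each rise to a double bond, while C2-C8 and C3-O9 each drop to a single bond. The varied group is one atom away from C4, the atom that loses H4.

The forecaster reasoned that the oxygen of the methoxy group would push electrons through C2 and C8 into the carbonyl at C3. That push should stabilize the reactant, and it should be largely lost in the transition state and the product. The forecaster judged that the methoxy member would carry too little of this stabilization forward and that its barrier would rise. The forecaster thought the 4-methoxyphenyl ring would be a weaker donor into the enone. It reasoned that the ring would stay conjugated with the new diene and would lose little. The forecaster expected the 4-methoxyphenyl member to have the lower barrier and guessed a size for the gap.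

Convention for all the energies: barriers are counted from the reactant at its lowest located minimum; unless something else is named they are given in electronic energy, in the gas phase, at ωB97M-V/def2-TZVP//B3LYP-D3(BJ)/def2-SVP. On which member sits below the other, the blind forecast that the 4-methoxyphenyl member would have the lower barrier holds: the barrier in electronic energy above the reactant at its lowest located minimum at ωB97M-V/def2-TZVP//B3LYP-D3(BJ)/def2-SVP in the gas phase for the methoxy member, 29.7 kcal/mol, is higher than that for the 4-methoxyphenyl member, 28.2 kcal/mol. The blind forecast of 3.0 kcal/mol for the gap by which the 4-methoxyphenyl member would lie below the other, both barriers taken in electronic energy above the reactant at its lowest located minimum at ωB97M-V/def2-TZVP//B3LYP-D3(BJ)/def2-SVP in the gas phase, came out 1.5 kcal/mol too large, which counts as a hit. The calculation states the effect of the swap like this: the barrier in electronic energy above the reactant at its lowest located minimum at ωB97M-V/def2-TZVP//B3LYP-D3(BJ)/def2-SVP in the gas phase of the 4-methoxyphenyl member lies 1.5 kcal/mol below that of the methoxy member.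

Now the transition states, bond by bond. C4 is the neighbour of C2. The bond to look at next is H4-C4. The optimised structures have H4-C4 measuring 1.43 Å at the transition state of the methoxy member and H4-C4 measuring 1.40 Å at the transition state of the 4-methoxyphenyl member.

Then the other end of the path of H4, the bond H4-O9, and the progress of both bonds. By bond order is meant the Wiberg bond order in the IAO basis, at B3LYP-D3(BJ)/def2-SVP. The two members are about the same in the H4-O9 distance, the share of its change in bond order that H4-O9 has made and the share of its change in bond order that H4-C4 has made, all at the transition state.

Inside each member, H4-C4 and H4-O9 are about equally far along at the transition state of the methoxy member, and at the transition state of the 4-methoxyphenyl member, H4-C4 and H4-O9 are about equally far along. For the place on the path, the transition state is central in both members.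

Where the step ends: the reaction energy in electronic energy between the reactant and the product, each at its lowest located minimum at ωB97M-V/def2-TZVP//B3LYP-D3(BJ)/def2-SVP in the gas phase for the 4-methoxyphenyl member, 9.1 kcal/mol, is lower than that for the methoxy member, 10.3 kcal/mol.

And the barriers from the geometry calculation itself: the barrier in electronic energy above the reactant at its lowest located minimum at B3LYP-D3(BJ)/def2-SVP in the gas phase for the 4-methoxyphenyl member, 26.0 kcal/mol, is lower than that for the methoxy member, 27.3 kcal/mol.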